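Look at the groups on the reacting atoms in `C=[C:4]([N:8]=[C:6](C)C)[C:5](C)=O>>C=[C:4]=[N:8][C:6](C)(C)[C:5](C)=O`: C4 carries a methylene end through a double bond, C5 a methyl group and a carbonyl oxygen, and C6 two methyl groups. A class here gathers steps in which the same bonds change; in this step a carbon-carbon bond forms, a carbon-carbon bond breaks, a carbon-nitrogen single bond becomes a double bond and a carbon-nitrogen double bond becomes a single bond; its fellow members are steps that start from one molecule, from two public data sets, recomputed here. For the class it counts which bonds change and which of them share an atom, nothing else in the molecule; no member has more than 10 non-hydrogen atoms.

What is the reactant, then? You have one open-chain molecule, an imine: N8 stands between C4 and C6, joined to C6 by a double bond and to C4 by a single bond. C4 also holds an acetyl group, and the carbonyl carbon of that group is C5. Which bonds change? Read the labels across the arrow. C5-C4 breaks and C5-C6 forms, and these two bonds share C5. C4-N8 rises to a double bond and C6-N8 drops to a single bond. And at the saddle point? There C4, N8, C6 and C5 form a ring of four atoms. What is new in the product? The acetyl group now stands on C6, which also bears N8 and its two methyl groups, and C4 has two double bonds, one to the methylene carbon and one to N8, which makes the product a ketenimine.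

The two barriers are taken from the minimum at the reactant end of the path; one level serves throughout, B3LYP-D3(BJ)/def2-SVP in the gas phase, for geometries and harmonic frequencies too; in this class one molecule passes through the saddle point. To the electronic barrier is added the change in zero-point energy, the energy that a molecule's vibrations keep even at absolute zero. For this step the calculation gives 81.8 kcal/mol in electronic energy and 79.3 kcal/mol with zero-point energy: its correction is -2.5 kcal/mol. The class is counted over 139 steps: their median correction is -2.6 kcal/mol, and four in five of them fall between -3.7 kcal/mol and -1.7 kcal/mol; the step told here lies inside that range. For a further step of the class: its electronic barrier less 2.6 kcal/mol, margin 1.1 kcal/mol: enough in at least four of five counted steps. Here: 79.2 kcal/mol with the median correction, 79.3 kcal/mol by the calculation: 0.1 kcal/mol apart, inside the margin.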